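`[CH2:8]=[O+:1][O-:4].CCC1([OH:5])CCCC1`

We have to make C8-O5 and O4-H5 and break O5-H5, and we write the step on the board with its labels: `[CH2:8]=[O+:1][O-:4].CCC1([OH:5])CCCC1>>CCC1([O:5][CH2:8][O:1][OH:4])CCCC1`. The step drawn here, read from left to right, is an addition of the O-H bond of a single water or alcohol molecule across a carbonyl oxide, computed in the gas phase. Let us read the left-hand side slowly. In the first partner C8 is a methylene carbon joined by a double bond to O1, O1 carries the formal plus charge, and O4, bonded to O1, carries the formal minus charge. The second partner is a tertiary alcohol. Its ring has five carbon atoms, and the ring carbon that bears the hydroxyl group also bears an ethyl group. In that hydroxyl group O5 is bonded to H5.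

Now the right-hand side. C8 stands between O5 and O1, O1 stays bonded to O4, and H5 has gone over to O4, so the chain runs from the ring carbon through O5, C8, O1 and O4 out to H5. C8-O1 drops to a single bond, and the formal charges are gone.

We agree on two conventions: the level is B3LYP-D3(BJ)/def2-SVP in the gas phase, the energies are given in electronic energy and a barrier is counted from the complex of the two partners, unless something else is named, and by bond order is meant the Wiberg bond order in the IAO basis.

Where does the transition state lie along the stretch in which these bonds change? 31% of the stretch of the path in which the bonds change lies before the transition state. Our eyes go to C8, O5, H5 and O4. 31% of the way along the stretch of the path in which the bonds change, the electronic energy at B3LYP-D3(BJ)/def2-SVP in the gas phase lies 4.9 kcal/mol above the complex of the two partners; C8-O5 measures 2.00 Å (bond order 0.34), O4-H5 measures 1.59 Å (0.21), O5-H5 measures 1.03 Å (0.67).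

How high is that climb? The calculation gives a barrier of 4.9 kcal/mol above the complex of the two partners, in electronic energy at B3LYP-D3(BJ)/def2-SVP in the gas phase. Right beside it stands a barrier of 3.8 kcal/mol above the complex of the two partners, in electronic energy at ωB97M-V/def2-TZVP//B3LYP-D3(BJ)/def2-SVP in the gas phase.

How far have the forming and breaking bonds come at the transition state? At the transition state the three forming and breaking bonds stand, on average, at 20% of their change in bond order; under 40% counts as early and over 60% as late, so it is early; the per cent of the stretch measures something else, the place on the way.

Do O4-H5 and O5-H5 change together, or one after the other? Along the path O4-H5 and O5-H5 change together. And where does C8-O5 stand against each of them at the transition state? C8-O5 is further along than O4-H5 at the transition state, and C8-O5 is further along than O5-H5 at the transition state. Where do O5-H5 and O4-H5 stand against each other there? O5-H5 and O4-H5 are about equally far along at the transition state.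

We go on along the path and read C8-O5, O4-H5 and O5-H5 once more. 96% of the way along the stretch of the path in which the bonds change, the electronic energy at B3LYP-D3(BJ)/def2-SVP in the gas phase lies 32.0 kcal/mol below the complex of the two partners; C8-O5 measures 1.42 Å (bond order 0.96), O4-H5 measures 0.98 Å (0.79), O5-H5 measures 1.81 Å (0.07). The path goes on beyond the point at 96% of that stretch: the energy there is still 7.2 kcal/mol above the minimum at the product end of the path. The calculation gives a reaction energy of -39.2 kcal/mol between the minima at the two ends of the path, in electronic energy at B3LYP-D3(BJ)/def2-SVP in the gas phase.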